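In `C[C:1]1(C)[CH:6]=[CH:4][CH:5]=[CH:2][S:9]1>>C[C:1](C)=[CH:6]/[CH:4]=[CH:5]\[CH:2]=[S:9]` the bond that has to break is S9-C1, and no bond forms between atoms that were apart. Its loss opens the ring to a chain with S9 at one end and C1 at the other. The reactant is a six-membered ring of one sulfur and five carbon atoms. Its saturated carbon, C1, carries two methyl groups and is bonded to S9 and C6. The other four ring carbons carry one hydrogen each and make up a diene, with the double bonds C6-C4 and C5-C2 joined through C4-C5, and C2 is bonded to S9. In the open chain S9-C2 rises to a double bond, C1-C6 rises to a double bond, and C4-C5 rises to a double bond with a cis arrangement. C6-C4 drops to a single bond, as does C5-C2. S9, bonded to C2 alone, is now a thiocarbonyl sulfur, and C1 bears its two methyl groups at the far end of the chain.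

For this reaction's class there is a card (a summary in numbers, counted over reactions of one class), made from 37 reactions that we computed ourselves; as drawn, each is a six-electron ring opening of a 2H-thiopyran, in which the bond from sulfur to the saturated ring carbon breaks, to an open-chain thiocarbonyl compound with a cis middle double bond; all of them start from 2,2-dimethyl-2H-thiopyran, a 2,2-dimethyl-2H-thiopyran with one further group at position 3, 4, 5 or 6, or a 2H-thiopyran whose only group stands at position 6. Measured from the minimum at the reactant end of the path, every barrier here is an electronic energy at ωB97M-V/def2-TZVP//B3LYP-D3(BJ)/def2-SVP in the gas phase. From 30.2 kcal/mol to 32.4 kcal/mol run the middle eight tenths of the card's barriers; the median of all is 31.6 kcal/mol. Estimating each member by the median of all the others gives a mean absolute error of 1.2 kcal/mol, and 89% of the members come out within two kcal/mol. For this reaction, left out of the count, the card says 31.6 kcal/mol. 30.9 kcal/mol is the barrier from this reaction's own calculation. This barrier lies inside the span in which eight of ten of the card's barriers lie. Estimate and calculation lie 0.7 kcal/mol apart, the estimate too high; on the mean the card errs by 1.2 kcal/mol, so this miss is the smaller. At the saddle point, for S9-C1 eight of ten of the card's reactions have 2.61 Å to 2.70 Å, the card estimates 2.65 Å, and the calculation gives 2.65 Å.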